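A: In `CC[C:5](=[O:8])/[CH:6]=[C:9](/C)[O:4][C:1](C)=O>>CC/[C:5]([O:8][C:1](C)=O)=[CH:6]/[C:9](C)=[O:4]`, O8-C1 forms and O4-C1 breaks.

B: So C1, with its methyl group and its carbonyl oxygen, travels from O4 to O8. The two oxygens are joined through C5, C6 and C9. What happens along that chain?

A: C5-C6 rises to a double bond, and C9-O4 rises to a double bond. O8-C5 drops to a single bond, and C6-C9 drops to a single bond.

B: And what class of step is this?

A: As drawn, from left to right, this step is a 1,5-shift of an acyl group between the two oxygens of an enol ester of a 1,3-dicarbonyl compound.

B: Then the questions are open. How high is the saddle point? Which kind of energy does the height belong to? From which starting point is it taken?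

A: We need a convention before any height. What follows is electronic energy at ωB97M-V/def2-TZVP on geometries from B3LYP-D3(BJ)/def2-SVP in the gas phase wherever nothing else is named, with each barrier counted from the reactant at its lowest located minimum.

B: And the height on that footing?

A: For this step the calculation finds a barrier in electronic energy above the reactant at its lowest located minimum at ωB97M-V/def2-TZVP//B3LYP-D3(BJ)/def2-SVP in the gas phase that comes to 14.7 kcal/mol.

B: That is the bare electronic number. What comes with zero-point energy added?

A: Now the step has a barrier in electronic energy with zero-point energy above the reactant at its lowest located minimum at ωB97M-V/def2-TZVP//B3LYP-D3(BJ)/def2-SVP in the gas phase that comes to 14.4 kcal/mol.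

B: And with the thermal terms of enthalpy?

A: Here we have a barrier in enthalpy above the reactant at its lowest located minimum at ωB97M-V/def2-TZVP//B3LYP-D3(BJ)/def2-SVP in the gas phase that comes to 13.9 kcal/mol.

B: Next comes free energy. What exactly is being quoted there?

A: The free energy of activation is the difference in free energy between the saddle point and the starting minimum, the quantity that enters the rate of a step.

B: Its value for this molecule?

A: The calculation places the step at a barrier in free energy (harmonic, 1 atm) above the reactant at its lowest located minimum at ωB97M-V/def2-TZVP//B3LYP-D3(BJ)/def2-SVP in the gas phase that comes to 15.0 kcal/mol.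

B: The low modes can be handled another way. What then?

A: With that treatment, the step shows a barrier in free energy (low modes after Grimme, 1 atm) above the reactant at its lowest located minimum at ωB97M-V/def2-TZVP//B3LYP-D3(BJ)/def2-SVP in the gas phase that comes to 15.0 kcal/mol.

B: And the standard state?

A: Changing it brings a barrier in free energy (harmonic, 1 M) above the reactant at its lowest located minimum at ωB97M-V/def2-TZVP//B3LYP-D3(BJ)/def2-SVP in the gas phase that comes to 15.0 kcal/mol. Both changes at once bring a barrier in free energy (low modes after Grimme, 1 M) above the reactant at its lowest located minimum at ωB97M-V/def2-TZVP//B3LYP-D3(BJ)/def2-SVP in the gas phase that comes to 15.0 kcal/mol.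

B: What does the same move look like on the geometry level alone?

A: Going from electronic energy to free energy (low modes after Grimme, 1 M) at B3LYP-D3(BJ)/def2-SVP in the gas phase moves the barrier, counted from the reactant at its lowest located minimum, by 0.2 kcal/mol, which counts as about the same.

B: Now the starting point. Every height so far stands on the lowest minimum of the reactant. Is there another zero, and what is the height over it?

A: There the step has a barrier in electronic energy above the minimum at the reactant end of the path at ωB97M-V/def2-TZVP//B3LYP-D3(BJ)/def2-SVP in the gas phase that comes to 14.7 kcal/mol.

B: Last question: where does the step lead, once the acyl group sits on O8?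

A: The geometry level alone gives a 0.6 kcal/mol reaction energy in electronic energy between the minima at the two ends of the path at B3LYP-D3(BJ)/def2-SVP in the gas phase. Beside that stands a 0.4 kcal/mol reaction energy in electronic energy between the minima at the two ends of the path at ωB97M-V/def2-TZVP//B3LYP-D3(BJ)/def2-SVP in the gas phase.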